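Let us read the structures before anything else. The reactant is `C=[CH:2][C:9](C)([CH:6]=[O:4])[NH:3]C`. Look at C9: it carries a methyl group, a vinyl group attached through C2, the aldehyde carbon C6 with its oxygen O4, and the nitrogen N3. That nitrogen bears a methyl group and the hydrogen H3. Now the product, `C=[CH:2][CH:6]([OH:4])/[C:9](C)=[N:3]/C`. Where is the vinyl group now? It sits on C6, and O4 carries the former H3.

You can list the changes yourself. The bond C6-C2 forms and C9-C2 breaks, so the vinyl group moves from one carbon to its neighbour. The bond O4-H3 forms and N3-H3 breaks, so the hydrogen passes from nitrogen to oxygen. C9-N3 rises to a double bond, and C6-O4 drops to a single bond. At the transition state the reacting atoms form a ring of six.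

What would one expect from the drawing alone? A forecaster who saw only the structures reasoned that the nitrogen lone pair would push toward C9 as the vinyl group leaves. It reasoned that the carbonyl at C6 would take up the migrating group. The forecaster expected the carbon skeleton to move while H3 still stays on nitrogen. It argued that the migration should create the charge build-up on nitrogen and oxygen that makes the hydrogen want to move. The forecaster pictured a path in two stages through one saddle point, migration and then hydrogen transfer. It expected the transition state to be central. The forecaster thought that an uncatalysed shift joined to a hydrogen transfer should be costly, and its estimate of the barrier was made on those grounds.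

Now walk the path with me. Two conventions are needed. For the energies, unless something else is named, an energy here is an electronic energy at B3LYP-D3(BJ)/def2-SVP in the gas phase, and a barrier is counted from the minimum at the reactant end of the path. For the bonds, the bond orders are of Wiberg's kind, in the IAO basis.

Where do the four changing bonds stand at the start of the stretch? Keep your eye on the vinyl carbon C2 between its two partners, and on H3 between nitrogen and oxygen: at 1% of the stretch of the path in which the bonds change the electronic energy at B3LYP-D3(BJ)/def2-SVP in the gas phase is 13.9 kcal/mol above the minimum at the reactant end of the path, with C6-C2 at 2.18 Å (bond order 0.10), O4-H3 at 2.12 Å (0.03), C9-C2 at 1.67 Å (0.83), N3-H3 at 1.02 Å (0.88).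

Next, where is the top? The calculation says that the transition state comes at 43% of the stretch of the path in which the bonds change. The climb to it comes out as a barrier of 33.4 kcal/mol in electronic energy above the minimum at the reactant end of the path at B3LYP-D3(BJ)/def2-SVP in the gas phase. A second functional on the same geometry gives a barrier of 35.9 kcal/mol in electronic energy above the minimum at the reactant end of the path at ωB97M-V/def2-TZVP//B3LYP-D3(BJ)/def2-SVP in the gas phase. On the height: the blind forecast of 36.0 kcal/mol for the barrier in electronic energy above the minimum at the reactant end of the path at B3LYP-D3(BJ)/def2-SVP in the gas phase came out 2.6 kcal/mol too high. On the position of the saddle point: the blind forecast that the transition state would be central does not hold: judged by how far the bond changes have come, the transition state is early.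

How do the bonds compare at that top? The calculation finds that at the transition state, C9-C2 is further along than O4-H3, and that at the transition state, N3-H3 is less advanced than C6-C2.

Beyond the top, look again at the same four bonds, and above all at where H3 is: at 74% of the stretch of the path in which the bonds change the electronic energy at B3LYP-D3(BJ)/def2-SVP in the gas phase is 27.5 kcal/mol above the minimum at the reactant end of the path, with C6-C2 at 1.59 Å (bond order 0.85), O4-H3 at 1.67 Å (0.18), C9-C2 at 2.23 Å (0.10), N3-H3 at 1.09 Å (0.69).

What about the two bonds to the hydrogen? The calculation answers that along the path N3-H3 and O4-H3 change together. To place them, O4-H3 reaches half of its change at 86% of the stretch of the path in which the bonds change, while C9-C2 reaches half of its change at 31% of that stretch. On the sequence: the blind forecast that C9-C2 would change before O4-H3 along the path holds: along the path O4-H3 lags behind C9-C2.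

One question is left: does the path split into parts? On the shape of the path: the forecast that the path would run in two stages does not hold: along the path the bonds change in one stage.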